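`O=[C:3](O)[CH2:7][C:8](O)=[O:4]`

Four atoms make up the ring in which the bonds change at the saddle point: C3, C7, C8 and O4. In the reactant `O=[C:3](O)[CH2:7][C:8](O)=[O:4]` the methylene carbon C7 carries two acid groups, one through C3 and one through C8, and O4 is the doubly bonded oxygen on C8.

What has to happen to reach `O=[C:3](O)[O:4][C:8](O)=[CH2:7]`? The acid group at C3 leaves carbon and ends on oxygen. C7-C3 breaks and C3-O4 forms. In the drawn structures C7-C8 rises to a double bond, and C8-O4 drops to a single bond. C7 ends as a terminal methylene group, and O4 ends as a bridge from C8 to C3.

At which level were the structures found? The saddle point and the minima on both sides of it were optimised at B3LYP-D3(BJ)/def2-SVP in the gas phase; every other level named below is a single point on those geometries. One convention has to be set down for the energies: unless something else is named, an energy here is an electronic energy at B3LYP-D3(BJ)/def2-SVP in the gas phase, and a barrier is counted from the minimum at the reactant end of the path.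

How high is the climb through this ring of reacting atoms? For this migration the calculation finds a barrier in electronic energy above the minimum at the reactant end of the path at B3LYP-D3(BJ)/def2-SVP in the gas phase that comes to 68.7 kcal/mol. Where does the path end? The product minimum lies at a 29.0 kcal/mol reaction energy in electronic energy between the minima at the two ends of the path at B3LYP-D3(BJ)/def2-SVP in the gas phase.

What remains when the dispersion term is left out? The single points then give a barrier in electronic energy above the minimum at the reactant end of the path at B3LYP/def2-SVP//B3LYP-D3(BJ)/def2-SVP in the gas phase that comes to 68.7 kcal/mol, beside a 28.7 kcal/mol reaction energy in electronic energy between the minima at the two ends of the path at B3LYP/def2-SVP//B3LYP-D3(BJ)/def2-SVP in the gas phase. As for the term itself, at B3LYP-D3(BJ)/def2-SVP, in electronic energy, the D3(BJ) dispersion term moves the barrier, counted from the minimum at the reactant end of the path, by 0.1 kcal/mol, which counts as about the same.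

What does the third level give on the same set of structures? Here the computed values are a barrier in electronic energy above the minimum at the reactant end of the path at M06-2X/def2-TZVP//B3LYP-D3(BJ)/def2-SVP in the gas phase that comes to 69.3 kcal/mol and a 26.5 kcal/mol reaction energy in electronic energy between the minima at the two ends of the path at M06-2X/def2-TZVP//B3LYP-D3(BJ)/def2-SVP in the gas phase. How does that barrier stand against the value at the level of the geometries? For this saddle point, in electronic energy in the gas phase, the change from B3LYP-D3(BJ)/def2-SVP to M06-2X/def2-TZVP//B3LYP-D3(BJ)/def2-SVP moves the barrier, counted from the minimum at the reactant end of the path, by 0.6 kcal/mol, which counts as about the same.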